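Student: If I see only the two drawn structures, how high a barrier and what kind of transition state does this formyl shift have?

Start with what the forecaster could see, and what it could not. It had the reactant `N/[CH:6]=[C:8](\N)[CH:5](O)[CH:3]=O` and the product `N[CH:6]([CH:3]=O)/[C:8](N)=[CH:5]\O`, the list of bonds that change, and the level and medium of the calculation. It had no energy and no length. The drawings say this much. C3 is the carbon of the aldehyde group. In the reactant it is attached to C5, the carbon that bears the hydroxyl group. In the product it is attached to C6, the carbon that bears an amino group. C8 lies between these two carbons and carries the second amino group. Thus C5-C3 breaks and C3-C6 forms. The double bond drawn between C8 and C6 in the reactant is drawn between C5 and C8 in the product. The four reacting atoms C3, C5, C8 and C6 make up a ring at the transition state.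

Now the reasoning. The forecaster pictured the aldehyde carbon crossing over the middle carbon while bridging the two ends of the three-carbon frame. The forecaster reasoned that the amino groups would push electron density toward C6 (probably a mistake: the one on C8 does, but the one on C6 pushes toward C8), so that the new bond could start while the old one was still partly there. It thought that the hydroxyl group on C5 would help to release the migrating group. From this it expected two partial bonds of nearly equal length, with the forming one expected to be slightly the longer. It expected a barrier below that of an unassisted alkyl shift. The forecaster thought the crossing over C8 would still be costly, and, mistakenly, that the aldehyde would give up conjugation on the way, though it sits on the saturated C5 and has none to give up. With the two bonds so evenly balanced, the transition state should lie midway between reactant and product.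

Then the calculation, geometry first. The saddle point has a single imaginary frequency of 587i cm-1, and along the path the bonds change in one stage. For the forming bond the calculation gives C3-C6 at 1.78 Å at the transition state, against C3-C6 at 1.52 Å at the product end of the path. On this length: the blind forecast of 2.15 Å for C3-C6 at the transition state was 0.37 Å too long. For the breaking bond the calculation gives C5-C3 at 1.75 Å, against C5-C3 at 1.52 Å at the reactant end of the path. On this second length: the blind forecast of 2.10 Å for C5-C3 at the transition state was 0.35 Å too long.

The next question is how much the climb costs. A word on conventions: what follows is electronic energy at ωB97M-V/def2-TZVP on geometries from B3LYP-D3(BJ)/def2-SVP in the gas phase wherever nothing else is named, with each barrier counted from the minimum at the reactant end of the path. The calculation gives a barrier in electronic energy above the minimum at the reactant end of the path at ωB97M-V/def2-TZVP//B3LYP-D3(BJ)/def2-SVP in the gas phase that comes to 41.7 kcal/mol. On the barrier: the blind forecast of 38.0 kcal/mol for the barrier in electronic energy above the minimum at the reactant end of the path at ωB97M-V/def2-TZVP//B3LYP-D3(BJ)/def2-SVP in the gas phase was 3.7 kcal/mol too low. For the whole step the calculation gives a reaction energy in electronic energy between the minima at the two ends of the path at ωB97M-V/def2-TZVP//B3LYP-D3(BJ)/def2-SVP in the gas phase that comes to 4.2 kcal/mol.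

What remains is where on the way the saddle point stands. For that one needs bond orders, and here bond orders are Wiberg bond orders in the IAO basis and charges are IAO charges, at B3LYP-D3(BJ)/def2-SVP. The calculation gives a C3-C6 bond order of 0.65 at the transition state and a C5-C3 bond order of 0.67. Counted as progress, C3-C6 has covered 67% of the way to its product bond order, while C5-C3 has covered 30% of the way to its product bond order. In the calculation, the two forming and breaking bonds have made 48% of their change in bond order on average. On the position of the transition state: the blind forecast that the transition state would be central holds: the saddle point is central.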